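Where along its path does the saddle point of this step lie, and does it stand with the others of its class?

Let us begin at the reactant end of the path, before any bond has started to change. The step as drawn is `CC[SiH2:7][CH2:1]/[CH:8]=[CH:4]/C>>CC[SiH2:7][C@H:4](C)[CH:8]=[CH2:1]`. As drawn, from left to right, this step is a 1,3-silyl shift of an allylsilane.

Read the left side along its chain. The reactant, `C/[CH:4]=[CH:8]/[CH2:1][SiH2:7]CC`, has a silicon atom, Si7, that carries an ethyl group and two hydrogens. Its fourth bond goes to C1, a methylene carbon. C1 is joined to C8, and C8 is joined by a double bond to C4. C8 carries one hydrogen. C4 carries one hydrogen and a methyl group. The three carbons C1, C8 and C4 thus make up an allyl unit, with silicon on one end and the methyl group on the other.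

Now the right side. The product, `[CH2:1]=[CH:8][C@@H:4](C)[SiH2:7]CC`, has the same atoms in a new connection. Si7 still carries its ethyl group and its two hydrogens, and its partner in the allyl unit is now C4. C4 still has its methyl group and its hydrogen. With Si7 and C8 added, it bears four different groups, and it is drawn as a stereocentre. C8 is joined by a double bond to C1, and C1 is now a terminal methylene carbon with two hydrogens. The product is an allylsilane as well: silicon stands on a carbon next to a double bond, and that carbon now also bears the methyl group.

Compare the two sides bond by bond. Si7-C4 forms. Si7-C1 breaks. C1-C8 rises to a double bond. C8-C4 drops to a single bond. One bond to silicon is made and one is lost, and the double bond moves along the three carbons. No atom enters or leaves, so reactant and product are isomers. The silicon atom changes its carbon partner, and the ethyl group and the two hydrogens stay on it throughout. The two carbons that silicon leaves and reaches differ in what they carry: C1 bears two hydrogens, C4 a hydrogen and a methyl group.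

Counted from the minimum at the reactant end of the path, the energies are electronic, at B3LYP-D3(BJ)/def2-SVP in the gas phase; how far a bond has come is measured by the share made of its change in Wiberg bond order from end to end of the path. This step's barrier is 51.9 kcal/mol and its reaction energy +3.3 kcal/mol. The saddle point in numbers: Si7-C4 2.33 Å (bond order 0.27) and Si7-C1 2.33 Å (bond order 0.25). 51%: so far, on the mean, the two forming and breaking bonds have come at the saddle point; over 45 steps of the class, computed alike, the median is 52%, and the middle eight tenths run from 50% to 54%: this step lies at the lower edge of that span, within a point of its end. These steps split at their median reaction energy, +4.2 kcal/mol: the less uphill half has its saddle points at a median of 51%, the other half at 53%: in this class the bonds have come less far at the saddle points of the less uphill steps; this step is of the less uphill half. Three classes, computed alike and ordered by their median reaction energies, each with that median and, behind it, the median of how far the bonds have come at its saddle points: a 1,3-dipolar cycloaddition of an azide to an alkyne, 153 steps: -66.5 kcal/mol, 22%; a 1,3-dipolar cycloaddition of a diazo compound to an alkene, 674 steps: -23.3 kcal/mol, 34%; this step's class, 45 steps: +4.2 kcal/mol, 52%. In 0 of every 100 steps of this step's class the bond that stands in Si7-C4's place is further along at the saddle point than the one in Si7-C1's, in 100 the other way round; in 0 the two are level or no call can be made; in this step Si7-C1 is the further along. Within 2 points of the median of this step's class: there lie eight of ten or more of its steps, and so much a next step of the class has to allow for; less far the less uphill that next step is. At the more reliable ωB97M-V/def2-TZVP the median reaction energy for the 1,3-dipolar cycloaddition of a diazo compound to an alkene would be about -31 kcal/mol in place of -23.3 kcal/mol.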